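Question: for the ring-forming addition `CO[C:8]([CH:4]=[CH2:7])=[CH2:1].O=C/[CH:9]=[CH:3]/C(F)(F)F>>CO[C:8]1=[CH:4][CH2:7][C@@H:9](C=O)[C@H:3](C(F)(F)F)[CH2:1]1`, how does the computed barrier differ among the levels applied to one set of optimised geometries?

Answer. Begin with the groups next to the reacting atoms. In `CO[C:8]([CH:4]=[CH2:7])=[CH2:1]` the methoxy group sits on C8, an inner carbon of the four-carbon chain C7, C4, C8, C1; the chain ends C7 and C1 are both methylene carbons. In `O=C/[CH:9]=[CH:3]/C(F)(F)F` the double bond C9-C3 carries the aldehyde group on C9 and the trifluoromethyl group on C3. The product `CO[C:8]1=[CH:4][CH2:7][C@@H:9](C=O)[C@H:3](C(F)(F)F)[CH2:1]1` shows what has to happen. C7-C9 forms and C1-C3 forms, and a cyclohexene results. C7-C4 drops to a single bond, C8-C1 drops to a single bond, C9-C3 drops to a single bond, and C4-C8 rises to a double bond. The methoxy group stays on C8, now a carbon of the ring's double bond. The aldehyde-bearing C9 and the trifluoromethyl-bearing C3 become neighbouring stereocentres.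

At the saddle point the reacting atoms form a ring of six atoms, with the four-carbon chain s-cis and the approach endo. This saddle point and the minima on both sides were optimised at B3LYP-D3(BJ)/def2-SVP; every other level is a single point on those geometries.

Two things are open. What does a change of level do to the barrier of this step? How high is the barrier at each level? On conventions, unless something else is named, an energy here is an electronic energy at B3LYP-D3(BJ)/def2-SVP in the gas phase, and a barrier is counted from the separated molecules.

The shifts come before the barriers, starting with the level that keeps the name of the exchange-correlation part. Going from B3LYP-D3(BJ)/def2-SVP to B3LYP-D3(BJ)/6-31G(d)//B3LYP-D3(BJ)/def2-SVP, in electronic energy in the gas phase, moves the barrier, counted from the separated molecules, by 0.1 kcal/mol, which counts as about the same. Next is the level whose name differs in both parts. Going from B3LYP-D3(BJ)/def2-SVP to ωB97X-D/def2-TZVP//B3LYP-D3(BJ)/def2-SVP, in electronic energy in the gas phase, raises the barrier, counted from the separated molecules, by 10.1 kcal/mol.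

Now the barriers themselves, in the same order of levels: on the geometries optimised at B3LYP-D3(BJ)/def2-SVP, the saddle point's and those of the minima on both sides, the barrier in electronic energy above the separated molecules in the gas phase comes to 2.7 kcal/mol at B3LYP-D3(BJ)/def2-SVP, 2.7 kcal/mol at B3LYP-D3(BJ)/6-31G(d) and 12.8 kcal/mol at ωB97X-D/def2-TZVP.

The energy of the whole reaction belongs in a paragraph of its own. For the geometry's own level the calculation finds a -50.4 kcal/mol reaction energy in electronic energy between the separate, relaxed molecules of the two sides at B3LYP-D3(BJ)/def2-SVP in the gas phase. The second level has a -49.6 kcal/mol reaction energy in electronic energy between the separate, relaxed molecules of the two sides at B3LYP-D3(BJ)/6-31G(d)//B3LYP-D3(BJ)/def2-SVP in the gas phase. The third level yields a -49.0 kcal/mol reaction energy in electronic energy between the separate, relaxed molecules of the two sides at ωB97X-D/def2-TZVP//B3LYP-D3(BJ)/def2-SVP in the gas phase.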